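In the reactant of `C[N:9](O)[CH2:1][N:2]=[C:5](N)N>>C[N:9](O)[C:5](N)(N)[N:2]=[CH2:1]`, a methylene group links two nitrogen atoms: one bears a methyl and a hydroxyl group, and the other belongs to a guanidine unit. In this step a carbon-nitrogen bond forms, a carbon-nitrogen bond breaks, a carbon-nitrogen single bond becomes a double bond and a carbon-nitrogen double bond becomes a single bond; the steps of its class, steps that start from one molecule, taken from a public data set and computed anew, all share this pattern of bonds between the same elements. The class takes in which changing bonds share an atom and leaves out all else in a structure; in size the members go up to 10 non-hydrogen atoms. N9 is the nitrogen of a hydroxylamine unit, and its three single bonds go to the methyl carbon, the hydroxyl oxygen and C1. C1 carries two hydrogens and stands between N9 and N2. N2 bears no hydrogen, with a single bond to C1 and a double bond to C5. C5 is the guanidine carbon and carries two amino groups beside that double bond. In the step, N9 shifts with its methyl and hydroxyl groups from C1 to C5. The N9-C5 bond forms and the C1-N9 bond breaks, while the C5-N2 bond drops to a single bond and the C1-N2 bond rises to a double bond. At the saddle point, N9, C1, N2 and C5 form a ring of four atoms. New in the product `[CH2:1]=[N:2][C:5](N)(N)[N:9](C)O` are the N9-C5 bond and the C1-N2 double bond: C5 now bears four nitrogen atoms, and C1 is a terminal methylene carbon on N2. Barriers from the minimum at the reactant end of the path, in electronic energy, in the gas phase, on geometries optimised at B3LYP-D3(BJ)/def2-SVP. From B3LYP-D3(BJ)/def2-SVP to ωB97M-V/def2-TZVP this step's barrier goes from 57.4 kcal/mol to 57.8 kcal/mol: by +0.4 kcal/mol. That move has a median of -1.3 kcal/mol in its class (116 steps computed alike) and runs from -3.4 kcal/mol to +0.4 kcal/mol in eight of ten: this step lies at the upper edge of that span. The class's median move, -1.3 kcal/mol, is smaller than the allowance, so it is the allowance that counts; for a next step of this class computed alike, add the class's median to its barrier at B3LYP-D3(BJ)/def2-SVP and allow 2.1 kcal/mol either way for the barrier at ωB97M-V/def2-TZVP: of the steps counted, eight of ten or more bear that out. Taken as it is, this step's barrier at B3LYP-D3(BJ)/def2-SVP misses the one at ωB97M-V/def2-TZVP by 0.4 kcal/mol; adding the median gives 56.1 kcal/mol and leaves 1.7 kcal/mol: within the allowance; on this step the median added makes the miss larger, not smaller. This step belongs to the 116 steps counted.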